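`C=[CH:4]C.N[NH:5][CH:2]=O`

Propene brings C4, its central alkene carbon, and formylhydrazine brings N5, the nitrogen between the amino group and the formyl carbon C2: `C=[CH:4]C.N[NH:5][CH:2]=O>>C=[C:4](C)[NH:5]N.O=[CH2:2]`. This step is classed by the bonds that change in it: a carbon-hydrogen bond forms, a carbon-nitrogen bond forms, a carbon-hydrogen bond breaks and a carbon-nitrogen bond breaks; the other members are steps that start from two molecules, taken from a public data set and computed anew, that share this pattern. The sorting looks at the changing bonds and at which of them share an atom, at nothing beyond in the molecules; the members hold up to 9 non-hydrogen atoms. In `C=[CH:4]C`, C4 carries H4 and a methyl group, and its double bond runs to a methylene end, making C4 the substituted end of the alkene. In `N[NH:5][CH:2]=O`, N5 carries one hydrogen and the amino group besides its bond to C2, and C2 carries one hydrogen and a double bond to oxygen. N5 is the amide nitrogen of this molecule, and no atom in either molecule bears a formal charge as drawn. C4-H4 breaks in the alkene and N5-C2 breaks in the amide link. The two molecules then trade partners: the hydrogen from one and the nitrogen unit from the other change places between C4 and C2. At the saddle point C4, H4, C2 and N5 form a ring of four atoms. The new bond C4-N5 gives `C=[C:4](C)[NH:5]N`, in which the alkene carbon C4 bears the hydrazine nitrogen where H4 stood. The new bond H4-C2 gives `[CH2:2]=O`, in which C2 bears two hydrogens and the oxygen. Electronic energies in the gas phase, barriers from the separated molecules; both levels on geometries from B3LYP-D3(BJ)/def2-SVP. -6.3 kcal/mol: by so much this step's barrier moves from B3LYP/def2-SVP, 84.7 kcal/mol, to B3LYP-D3(BJ)/def2-SVP, 78.4 kcal/mol. The 60 steps of its class computed alike show -6.4 kcal/mol in the median for that change, eight of ten between -8.8 kcal/mol and -4.9 kcal/mol: this step lies inside that span. For a next step computed alike expect the barrier at B3LYP-D3(BJ)/def2-SVP within 2.4 kcal/mol of its barrier at B3LYP/def2-SVP plus the class's median: eight of ten or more of the counted steps lay inside. Left as it stands, this step's 84.7 kcal/mol at B3LYP/def2-SVP lies 6.3 kcal/mol from its barrier at B3LYP-D3(BJ)/def2-SVP; once the median is added the distance is 0.1 kcal/mol (the sum: 78.3 kcal/mol): within the allowance. This step is itself among the 60 steps counted.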